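We begin with the ring in which the bonds change, `C[C:5]1=[C:7](F)[CH2:3][O:2][S@:1](=O)[CH2:6]1`: six atoms, S1, O2, C3, C7, C5 and C6, closed in that order. C7 carries fluorine, C5 carries a methyl group, and S1 holds one oxygen outside the ring. As a reaction we write it `C[C:5]1=[C:7](F)[CH2:3][O:2][S@:1](=O)[CH2:6]1>>C[C:5]([C:7](F)=[CH2:3])=[CH2:6].O=[S:1]=[O:2]`. Two bonds break, C6-S1 and C3-O2. C6-C5 rises to a double bond, C7-C3 rises to a double bond, S1-O2 rises to a double bond, and C5-C7 drops to a single bond. S1 leaves with its two oxygens as sulfur dioxide, and the carbons remain as the diene `C=C(C)C(=C)F`.

Now we make one change. On C7 the fluoro member has fluorine; the methoxycarbonyl member, `COC(=O)[C:7]1=[C:5](C)[CH2:6][S@:1](=O)[O:2][CH2:3]1`, has the ester group there. C7 breaks no bond of its own in the drawing. It is bonded to C3, an atom that loses a bond, and C5 stands between it and C6, the other atom that loses one. What does the change do to the barrier? What happens at C3-O2, beside the group, and at C6-S1, across the ring?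

For the energies, unless the sentence names something else, read every energy as electronic energy at ωB97M-V/def2-TZVP on geometries from B3LYP-D3(BJ)/def2-SVP in the gas phase and every barrier as measured from the reactant at its lowest located minimum. In the calculation, going from the methoxycarbonyl member to the fluoro member raises the barrier in electronic energy above the reactant at its lowest located minimum at ωB97M-V/def2-TZVP//B3LYP-D3(BJ)/def2-SVP in the gas phase by 3.5 kcal/mol, from 24.1 kcal/mol to 27.6 kcal/mol. A second pair of barriers stands beside these: the barrier in electronic energy above the reactant at its lowest located minimum at B3LYP-D3(BJ)/def2-SVP in the gas phase for the methoxycarbonyl member, 18.9 kcal/mol, is lower than that for the fluoro member, 22.2 kcal/mol.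

Now we look at the two transition states, one bond at a time. By bond order is meant the Wiberg bond order in the IAO basis, by charge the IAO charge, at B3LYP-D3(BJ)/def2-SVP. At each transition state the reacting atoms form a ring of six atoms, exo in both members. The group stands beside C3, and the bond to ask about is C3-O2. How far has it come, and what sits on C6 and O2? The two members are about the same in the share of its change in bond order that C3-O2 has made, the charge on C6 and the charge on O2, all at the transition state. Next we take C6-S1 on the methoxycarbonyl side: C6-S1 has made 58% of its change in bond order at the transition state of the methoxycarbonyl member. On the fluoro side, C6-S1 has made 53% of its change in bond order at the transition state of the fluoro member. Back on the methoxycarbonyl side, C6-S1 and C3-O2 are about equally far along at the transition state of the methoxycarbonyl member. Where on the path do these saddle points stand? The transition state is central in both members.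

Now the charges on the reacting atoms. At S1 the calculation has 1.26 e on S1 at the transition state of the methoxycarbonyl member, beside 1.24 e on S1 at the transition state of the fluoro member. We pause at the end of the path, with the diene and sulfur dioxide apart: the reaction energy in electronic energy between the separate, relaxed molecules of the two sides at ωB97M-V/def2-TZVP//B3LYP-D3(BJ)/def2-SVP in the gas phase for the methoxycarbonyl member, 10.6 kcal/mol, is higher than that for the fluoro member, 7.3 kcal/mol. That leaves C3, the atom beside the group. In the optimised structures, the charge on C3 at the transition state of the methoxycarbonyl member, -0.11 e, is more positive than that at the transition state of the fluoro member, -0.16 e. Does the charge on C3 at the transition state go along with the barrier here?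

In this pair the lower barrier in electronic energy above the reactant at its lowest located minimum at ωB97M-V/def2-TZVP//B3LYP-D3(BJ)/def2-SVP in the gas phase goes with the less negative charge on C3 at the transition state.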